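Notes to self on what "the barrier" means for a single saddle point. Start with the drawing: `F[C:7]([CH:8]=[CH2:6])=[CH2:5].O=C[C:9](F)=[CH2:3]>>O=C[C@@:9]1(F)[CH2:6][CH:8]=[C:7](F)[CH2:5][CH2:3]1`. In `[CH2:6]=[CH:8][C:7](=[CH2:5])F` a fluorine sits on C7, an inner carbon of the four-carbon chain, right next to the methylene end C5; the other methylene end, C6, is attached to C8, which carries hydrogen and no fluorine. In `[CH2:3]=[C:9](F)C=O` C9 carries both a fluorine and a formyl group, and its double-bond partner C3 is a bare methylene. Two bonds form, C6-C9 and C5-C3, and a ring of six atoms closes. C8-C7 rises to a double bond, while C6-C8, C7-C5 and C9-C3 each drop to a single bond. As drawn, from left to right, this step is a Diels-Alder reaction. The saddle point here is exo, with formyl as the reference group, and s-cis.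

How high is this saddle point, and what happens to that number as the kind of energy changes? Convention first: energies are given in electronic energy at ωB97M-V/def2-TZVP//B3LYP-D3(BJ)/def2-SVP in the gas phase and a barrier is counted from the separated molecules, unless something else is named. On that footing the step has a barrier of 18.7 kcal/mol in electronic energy above the separated molecules at ωB97M-V/def2-TZVP//B3LYP-D3(BJ)/def2-SVP in the gas phase.

Zero-point energy is the vibrational energy that a molecule keeps even in its lowest vibrational state. With that term included, the step shows a barrier of 20.3 kcal/mol in electronic energy with zero-point energy above the separated molecules at ωB97M-V/def2-TZVP//B3LYP-D3(BJ)/def2-SVP in the gas phase. At B3LYP-D3(BJ)/def2-SVP in the gas phase, electronic energy with zero-point energy in place of electronic energy raises the barrier, counted from the separated molecules, by 1.6 kcal/mol.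

Enthalpy is next, and the calculation places the step at a barrier of 19.6 kcal/mol in enthalpy above the separated molecules at ωB97M-V/def2-TZVP//B3LYP-D3(BJ)/def2-SVP in the gas phase. At B3LYP-D3(BJ)/def2-SVP in the gas phase, enthalpy in place of electronic energy moves the barrier, counted from the separated molecules, by 0.9 kcal/mol: the two values count as about the same.

What happens once free energy comes in? The step now stands at a barrier of 33.1 kcal/mol in free energy (harmonic, 1 atm) above the separated molecules at ωB97M-V/def2-TZVP//B3LYP-D3(BJ)/def2-SVP in the gas phase. At B3LYP-D3(BJ)/def2-SVP in the gas phase, free energy (harmonic, 1 atm) in place of electronic energy raises the barrier, counted from the separated molecules, by 14.4 kcal/mol.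

And the treatment of low modes? That switch gives a barrier of 33.6 kcal/mol in free energy (low modes after Grimme, 1 atm) above the separated molecules at ωB97M-V/def2-TZVP//B3LYP-D3(BJ)/def2-SVP in the gas phase.

Then the standard state. On the harmonic treatment the step has a barrier of 31.2 kcal/mol in free energy (harmonic, 1 M) above the separated molecules at ωB97M-V/def2-TZVP//B3LYP-D3(BJ)/def2-SVP in the gas phase. With the Grimme treatment it has a barrier of 31.7 kcal/mol in free energy (low modes after Grimme, 1 M) above the separated molecules at ωB97M-V/def2-TZVP//B3LYP-D3(BJ)/def2-SVP in the gas phase.

Where does the step lead? The path has a reaction energy that comes to -48.6 kcal/mol in electronic energy between the minima at the two ends of the path at ωB97M-V/def2-TZVP//B3LYP-D3(BJ)/def2-SVP in the gas phase. It also has a reaction energy that comes to -44.9 kcal/mol in electronic energy between the minima at the two ends of the path at B3LYP-D3(BJ)/def2-SVP in the gas phase.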